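In the open-chain amidoxime on the left of `C/[CH:3]=[CH:5]\[C:7](N)=[N:4]\O>>C[C@H:3]1[N:4](O)[C:7](N)=[CH:5]1`, a methyl group and a hydrogen sit on C3, a hydrogen sits on C5, an amino group sits on C7 and a hydroxy group sits on N4. Steps of two public data sets, computed anew, with the same pattern of forming, breaking and order-changing bonds between the same elements make up its class. The four reacting atoms are linked in a chain: C3 is double-bonded to C5, C5 is single-bonded to C7, and C7 is double-bonded to N4. The two double bonds are therefore conjugated, and the chain has C3 at its carbon end and N4 at its nitrogen end. As drawn, the methyl group and C7 stand cis across the C3-C5 double bond. C7 bears two nitrogens, N4 and that of the amino group, while N4 has C7 and the hydroxy oxygen as its two neighbours. Neither structure carries a formal charge. The step is intramolecular, so the two ends of one chain meet: the C3-N4 bond forms. One bond is made and none is broken. In the same step, C3-C5 drops to a single bond, C5-C7 rises to a double bond and C7-N4 drops to a single bond. The bonds to the methyl carbon, the amino nitrogen, the hydroxy oxygen and the hydrogens stay as drawn. At the saddle point the reacting atoms form a ring of four atoms. The product is a four-membered ring of three carbons and one nitrogen. In it, C3 is a stereocentre bearing the methyl group and a hydrogen, N4 bears the hydroxy group, and the ring double bond joins C7, with its amino group, to C5, with its hydrogen. Barriers from the minimum at the reactant end of the path, in electronic energy, in the gas phase, on geometries optimised at B3LYP-D3(BJ)/def2-SVP. -0.4 kcal/mol: by so much this step's barrier moves from B3LYP/def2-SVP, 44.8 kcal/mol, to B3LYP-D3(BJ)/def2-SVP, 44.4 kcal/mol. In its class, 261 steps computed alike, the same change comes to -0.1 kcal/mol in the median and to between -0.7 kcal/mol and +0.4 kcal/mol in eight of ten: this step lies inside that span. The class's median move, -0.1 kcal/mol, is small: what counts on a next step of this class computed alike is the allowance: the barrier at B3LYP/def2-SVP with the median added came within 0.6 kcal/mol of the barrier at B3LYP-D3(BJ)/def2-SVP in eight of ten or more of these steps. For this step the sum is 44.7 kcal/mol and the barrier at B3LYP-D3(BJ)/def2-SVP 44.4 kcal/mol: 0.3 kcal/mol apart, within the allowance; taken as it is, the barrier at B3LYP/def2-SVP misses that at B3LYP-D3(BJ)/def2-SVP by 0.4 kcal/mol; this step is itself among the 261 steps counted.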